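`C[Si](C)(C)C[C:2]1=[C:1](C)[CH2:6][C:7](=[O:9])[CH2:4]1`

I start with the ring. It has five atoms. C7 carries the carbonyl oxygen O9, and a methylene sits on each side of it, C4 and C6. C1 bears a methyl group. C2 bears the trimethylsilylmethyl group. C1 and C2 share the ring double bond. C2 is bonded to C4, and C1 is bonded to C6.

I write the step down: `C[Si](C)(C)C[C:2]1=[C:1](C)[CH2:6][C:7](=[O:9])[CH2:4]1>>C[Si](C)(C)C[C:2]([C:1](C)=[CH2:6])=[CH2:4].[C-:7]#[O+:9]`.

The step drawn here, read from left to right, is a cheletropic loss of carbon monoxide from a cyclic ketone to a diene.

C4-C7 and C6-C7 both break, so C7 leaves with O9 as carbon monoxide. C4-C2 rises to a double bond. C1-C6 rises to a double bond. C2-C1 drops to a single bond. That is the bookkeeping, and I commit to it.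

How hard should this be? The forecaster reasoned that two strong carbon-carbon bonds would be largely broken at the saddle point. It expected the payback from the diene and the triple bond to arrive late. It expected the methyl group and the trimethylsilylmethyl group to help only slightly through donation into the developing diene.

And the end of the step? The forecaster reasoned that losing two bonds would outweigh one extra double bond and a tighter carbon-oxygen bond. Conjugation in the diene should offset some of that, and the fragments should still end uphill of the ring.

Now I need an energy. Energies are given in electronic energy at ωB97M-V/def2-TZVP//B3LYP-D3(BJ)/def2-SVP in the gas phase, unless something else is named, and a barrier is counted from the reactant at its lowest located minimum.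

For the climb the calculation gives a barrier of 58.6 kcal/mol in electronic energy above the reactant at its lowest located minimum at ωB97M-V/def2-TZVP//B3LYP-D3(BJ)/def2-SVP in the gas phase.

The blind forecast of 48.0 kcal/mol for the barrier in electronic energy above the reactant at its lowest located minimum at ωB97M-V/def2-TZVP//B3LYP-D3(BJ)/def2-SVP in the gas phase came out 10.6 kcal/mol too low.

Where does the count start? The reactant end of the path is a starting point of its own, and there I get a barrier of 58.6 kcal/mol in electronic energy above the minimum at the reactant end of the path at ωB97M-V/def2-TZVP//B3LYP-D3(BJ)/def2-SVP in the gas phase.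

Next I keep the geometries and change the level. With the saddle point and the minima on both sides kept as optimised at B3LYP-D3(BJ)/def2-SVP, the barrier in electronic energy above the reactant at its lowest located minimum in the gas phase comes to 55.4 kcal/mol at B3LYP-D3(BJ)/def2-SVP, 56.3 kcal/mol at B3LYP/6-31G(d), 56.3 kcal/mol at M06-2X/def2-TZVP, 63.0 kcal/mol at PBE0-D3(BJ)/def2-SVP and 58.6 kcal/mol at ωB97M-V/def2-TZVP.

I take the shifts one at a time, each against the level of the geometry. For the first of the three, in electronic energy in the gas phase, the change from B3LYP-D3(BJ)/def2-SVP to B3LYP/6-31G(d)//B3LYP-D3(BJ)/def2-SVP moves the barrier, counted from the reactant at its lowest located minimum, by 0.9 kcal/mol, which counts as about the same. Then, in electronic energy in the gas phase, the change from B3LYP-D3(BJ)/def2-SVP to M06-2X/def2-TZVP//B3LYP-D3(BJ)/def2-SVP moves the barrier, counted from the reactant at its lowest located minimum, by 0.9 kcal/mol, which counts as about the same. Last, in electronic energy in the gas phase, the change from B3LYP-D3(BJ)/def2-SVP to PBE0-D3(BJ)/def2-SVP//B3LYP-D3(BJ)/def2-SVP raises the barrier, counted from the reactant at its lowest located minimum, by 7.7 kcal/mol.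

Solvent comes now. There are two continuum models and two solvents, so I have four shifts to go through. To begin, going from the gas phase to a conductor-like polarizable continuum model of toluene at B3LYP-D3(BJ)/def2-SVP, in electronic energy, raises the barrier, counted from the reactant at its lowest located minimum, by 1.3 kcal/mol. Next, going from the gas phase to the SMD (solvation model based on density) continuum model of toluene at B3LYP-D3(BJ)/def2-SVP, in electronic energy, raises the barrier, counted from the reactant at its lowest located minimum, by 3.7 kcal/mol. Then, going from the gas phase to a conductor-like polarizable continuum model of acetonitrile at B3LYP-D3(BJ)/def2-SVP, in electronic energy, raises the barrier, counted from the reactant at its lowest located minimum, by 2.4 kcal/mol. Finally, going from the gas phase to the SMD (solvation model based on density) continuum model of acetonitrile at B3LYP-D3(BJ)/def2-SVP, in electronic energy, raises the barrier, counted from the reactant at its lowest located minimum, by 4.4 kcal/mol.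

Now I turn to where the step leads. The path ends at a reaction energy of 26.8 kcal/mol in electronic energy between the minima at the two ends of the path at ωB97M-V/def2-TZVP//B3LYP-D3(BJ)/def2-SVP in the gas phase. The geometry's level gives a reaction energy of 31.5 kcal/mol in electronic energy between the minima at the two ends of the path at B3LYP-D3(BJ)/def2-SVP in the gas phase. The separate molecules come to a reaction energy of 27.4 kcal/mol in electronic energy between the separate, relaxed molecules of the two sides at ωB97M-V/def2-TZVP//B3LYP-D3(BJ)/def2-SVP in the gas phase.

The blind forecast of 18.0 kcal/mol for the reaction energy in electronic energy between the separate, relaxed molecules of the two sides at ωB97M-V/def2-TZVP//B3LYP-D3(BJ)/def2-SVP in the gas phase came out 9.4 kcal/mol too low.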